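For the reaction `[CH:3]#[N+:1][CH2-:7].CO/[CH:6]=[CH:2]/[N+](=O)[O-]>>CO[C@H:6]1[CH2:7][N:1]=[CH:3][C@@H:2]1[N+](=O)[O-]`, which bonds change, and what barrier belongs to the step? As drawn, the alkene carries a methoxy group on C6 and a nitro group on C2, each of these two carbons also holds one hydrogen, and the two groups stand trans across the C2-C6 double bond. As drawn, from left to right, this step is a 1,3-dipolar cycloaddition of a nitrile ylide to an alkene.

The ylide `[CH:3]#[N+:1][CH2-:7]` is a chain of three heavy atoms: C3, N1 and C7. C3 is its end carbon, with one hydrogen and a triple bond to N1. N1 carries the formal positive charge. C7 is a methylene end and carries the formal negative charge. Both ends of the ylide bear hydrogen alone. In the alkene `CO/[CH:6]=[CH:2]/[N+](=O)[O-]`, the methoxy oxygen is attached to C6 and the nitrogen of the nitro group to C2.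

Two new carbon-carbon bonds form, and no bond breaks as drawn. C3-C2 forms between the end of the ylide that has one hydrogen and the carbon that bears the nitro group. C7-C6 forms between the methylene end and the carbon that bears the methoxy group. C2-C6 drops to a single bond.

The product is a neutral five-membered ring of one nitrogen and four carbons, with a carbon-nitrogen double bond in place of the triple bond. C6 now bears the methoxy group and C2 the nitro group, both as drawn stereocentres, and the formal charges on N1 and C7 are gone.

Gas phase, electronic energies, barriers from the separated molecules; the geometries come from B3LYP-D3(BJ)/def2-SVP. The barrier of this step: 4.5 kcal/mol at B3LYP-D3(BJ)/def2-SVP; 6.4 kcal/mol at B3LYP-D3(BJ)/def2-TZVP; the move, +1.9 kcal/mol. The 104 steps of its class computed alike show +1.8 kcal/mol in the median for that change, eight of ten between +1.4 kcal/mol and +2.2 kcal/mol: this step lies inside that span. For a next step of this class computed alike: add the class's median to the barrier at B3LYP-D3(BJ)/def2-SVP and allow for 0.4 kcal/mol: in eight of ten or more of these steps the sum lay that near the barrier at B3LYP-D3(BJ)/def2-TZVP. For this step too the sum came within the allowance: 6.3 kcal/mol, 0.1 kcal/mol from its barrier at B3LYP-D3(BJ)/def2-TZVP; without the median added the miss is 1.9 kcal/mol; this step is one of the 104 steps counted.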